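The phenoxy member: `c1ccc(OC[C@:9]2([Cl:7])[N:5]=[N:3]2)cc1>>c1ccc(OC[C:9][Cl:7])cc1.[N:5]#[N:3]`

The trifluoromethoxy member: `FC(F)(F)OC[C@@:9]1([Cl:7])[N:5]=[N:3]1>>FC(F)(F)OC[C:9][Cl:7].[N:5]#[N:3]`

Read from left to right, both reactions drawn here are of one class: each is a loss of dinitrogen from a diazirine to a carbene.

Same in both: the reacting part, a three-membered diazirine ring. The ring carbon is C9, the ring nitrogens are N5 and N3, and a double bond joins the two nitrogens. Outside the ring, C9 carries the chlorine Cl7 and a methylene carbon. The labels are the same in both reactions, so I only need to write this out once. Two bonds break, C9-N5 and C9-N3, and no new bond between separate atoms is drawn. N5 and N3 stay joined and appear as a triple bond on the product side. Cl7 and the methylene carbon both stay on C9.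

What differs is the group on the methylene carbon. In the phenoxy member it is an oxygen carrying a benzene ring; in the trifluoromethoxy member it is an oxygen carrying a carbon with three fluorines. This group sits on neither C9 nor a ring nitrogen: the methylene carbon stands between its oxygen and C9, and none of its bonds change as drawn. The products are dinitrogen, from N5 and N3, and the carbene, with C9 bonded to Cl7 and the methylene carbon.

The two barriers have the same kind of zero: the reactant at its lowest located minimum; the energies at both levels rest on the geometries optimised at B3LYP-D3(BJ)/def2-SVP; the barriers are given in electronic energy, in the gas phase; no lower barrier is named where the two lie within 1.0 kcal/mol. At B3LYP-D3(BJ)/def2-SVP the calculation gives 33.5 kcal/mol for the phenoxy member and 31.8 kcal/mol for the trifluoromethoxy member; the gap is 1.7 kcal/mol, and the lower barrier is the trifluoromethoxy member's. The barriers at B3LYP-D3(BJ)/def2-TZVP are 28.5 kcal/mol for the phenoxy member and 26.5 kcal/mol for the trifluoromethoxy member; the trifluoromethoxy member's is the lower by 2.0 kcal/mol. The change from B3LYP-D3(BJ)/def2-SVP to B3LYP-D3(BJ)/def2-TZVP moves the phenoxy member's barrier by -5.0 kcal/mol and the trifluoromethoxy member's by -5.3 kcal/mol; the gap between the two, counted as the trifluoromethoxy member's barrier less the phenoxy member's, changes from -1.7 kcal/mol to -2.0 kcal/mol, by 0.3 kcal/mol. Across 102 counted pairs of 78 reactions in this class, the same change of level moves a barrier by 4.3 kcal/mol in the median and a pair's gap by 0.3 kcal/mol, sizes without sign; eight of ten gaps move by 0.7 kcal/mol or less; the order that is called at B3LYP-D3(BJ)/def2-SVP, in 60 pairs, stands at B3LYP-D3(BJ)/def2-TZVP in 58, is turned round in none and is too close to call in 2; the count takes in this pair too. With a further pair of the class in view, what the gap is at B3LYP-D3(BJ)/def2-SVP serves as the estimate at B3LYP-D3(BJ)/def2-TZVP, and eight of ten stay within 0.7 kcal/mol of that; a single barrier is another matter: its median move, 4.3 kcal/mol, is at least twice the gap's, 0.3 kcal/mol; the 0.7 kcal/mol comes from the spread of the gaps' moves and says nothing of the error of either level. For this pair the gap's move is 0.3 kcal/mol: within the 0.7 kcal/mol that covers eight cases of ten; the order of the two holds, with the trifluoromethoxy member the lower at B3LYP-D3(BJ)/def2-SVP as at B3LYP-D3(BJ)/def2-TZVP.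

How often such an estimate holds was counted on some computed cases of the class; for further cases it may hold less often.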